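Two bonds have to be broken and none made in `CO[C:11]1=[CH:7][C@@H:9]2[C:2](=O)[O:8][C@H:4]1[C:6](OC)=[C:3]2C>>CO[c:11]1[cH:7][cH:9][c:3](C)[c:6](OC)[cH:4]1.O=[C:2]=[O:8]`: C9-C2 and C4-O8 break, and C2 leaves with O8 and its carbonyl oxygen as carbon dioxide. The starting material holds a six-membered carbon ring. Its atoms run C11, C7, C9, C3, C6, C4, and C7-C11 and C3-C6 are its two double bonds as drawn. An ester link spans this ring: the carbonyl carbon C2 sits on C9, and the ester oxygen O8 sits on C4. C9 and C4 are the two saturated ring carbons, and each carries one hydrogen. C9 has C7 and C3 as its ring neighbours. C7 carries one hydrogen, and C3 bears the methyl group. C4 has C11 and C6 as its ring neighbours, and each of those bears a methoxy group. In the departing carbon dioxide, O8-C2 rises to a double bond. What is new in the other product is its benzene ring, in which C9 and C4 are plain ring carbons bearing one hydrogen each.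

As drawn, this reaction is a retro-Diels-Alder loss of carbon dioxide from the bicyclic adduct of a 2-pyrone and an alkyne; a card (the numbers of one class's reactions, counted together) of that class is counted over 47 such reactions that we have computed ourselves; these reactions all start from the adduct of 2-pyrone, or a 2-pyrone with one group at position 3, 4, 5 or 6, and a disubstituted alkyne; their size: 11 to 15 non-hydrogen atoms in all. Electronic energies throughout, at ωB97M-V/def2-TZVP//B3LYP-D3(BJ)/def2-SVP in the gas phase; barriers are measured from the minimum at the reactant end of the path. The card's median barrier is 19.2 kcal/mol, and eight of ten of its barriers lie between 16.9 kcal/mol and 21.3 kcal/mol. The card's test on itself: each member is left out in turn and given the median of the others; the mean absolute error is 1.9 kcal/mol, and 68% of the estimates lie within two kcal/mol. The card's estimate for this reaction, made without it, comes to 19.2 kcal/mol. This reaction's calculated barrier is 21.1 kcal/mol. Held against the range that eight in ten of the card's barriers fill, this barrier lies inside it. Estimate and calculation lie 1.9 kcal/mol apart, the estimate too low; on the mean the card errs by 1.9 kcal/mol, so this miss is about as large. At the saddle point, eight of ten of the card's reactions show C9-C2 at 1.67 Å to 1.81 Å; estimate 1.74 Å, calculation 1.70 Å; eight of ten of the card's reactions show C4-O8 at 1.88 Å to 1.96 Å; estimate 1.93 Å, calculation 1.94 Å.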